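Look with me at this reaction: `[C@H](N1CCCC1)(c1ccc(cc1)/C=C/C(Nc1c(cccc1)N)=O)C(N[c:4]1[cH:2][cH:5]c(C(F)(F)F)cc1)=O.[CH3:7]>>c1cccc(c1NC(=O)/C=C/c1ccc(cc1)[C@@H](C(N[C:4]1[C@H:2]([CH:5]=C(C=C1)C(F)(F)F)[CH3:7])=O)N1CCCC1)N`. At first sight the forecaster thought of a trade: the ring should stop being aromatic in exchange for a new carbon-carbon bond. It expected an exothermic step with a real electronic barrier. As drawn, the step is an attack of a small carbon radical at a carbon of a six-membered aromatic ring.

Read the drawing for a moment. C2 is a ring carbon with a hydrogen, and it is bonded to C4 and C5. C4 bears the amide nitrogen. The trifluoromethyl group sits on the ring carbon next to C5. The one new bond is C2-C7, between that ring carbon and the methyl carbon.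

What did the forecaster make of the substituents? It reasoned that attack at C2 would put unpaired spin on C4. It thought that the amide nitrogen next to C4 could delocalise that spin. It argued that the trifluoromethyl group would make the ring a little more electron-poor, and that this should suit a weakly nucleophilic methyl radical. The forecaster concluded that the two effects would lower the electronic barrier slightly.

And the free energy? The forecaster judged that the main cost would be bringing two separate species together at standard pressure. It reasoned that the methyl radical would lose its translational and rotational freedom. What about the geometry? Because the step should be exothermic, the forecaster expected an early transition state with a long forming C2-C7 bond.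

Now to the calculation. Counting starts at the separated molecules, in gas-phase free energy (1 atm, 298 K, low modes after Grimme). Both geometries and energies are those of the neural network potential OrbMol v2.

What does the overall step come to? It carries a reaction energy of -3.5 kcal/mol, between the separate, relaxed molecules of both sides. How high does the barrier lie? The computation gives a 19.3 kcal/mol barrier. The blind guess of 16.5 kcal/mol for the barrier proved 2.8 kcal/mol too low. A single starting conformer stands behind the barrier.

Now the geometry. How do the ring bonds at C2 look? You see a C4-C2 distance of 1.40 Å at the reactant end and a C2-C5 distance of 1.38 Å in the path's first minimum. Across the reaction you see a C4-C2 distance of 1.51 Å at the end of the path and a C2-C5 distance of 1.50 Å at the end of the path, along with C2-C7 of length 1.55 Å at the end of the path. Where does the saddle point stand? It has C4-C2 measuring 1.42 Å at the saddle point and a C2-C5 distance of 1.41 Å in the transition state. And the new bond? It comes in at a C2-C7 distance of 2.19 Å in the transition state. The guess of 2.29 Å for C2-C7 came out 0.10 Å too long. The potential approximates ωB97M-V/def2-TZVPD. A shift fitted to DFT on related steps raised the energy of the separated reactants by four tenths of a kcal/mol.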